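What has to change to turn the left side of `C/[C:9](=[N:3]\c1ccccc1F)[O:6][c:7]1ccccc1>>C[C:9]([N:3](c1ccccc1F)[c:7]1ccccc1)=[O:6]` into the right side?

One bond is made and one is broken, both at the ring carbon C7: C7-N3 forms and C7-O6 breaks. The step drawn here, read from left to right, is a Chapman rearrangement.

Start with the reactant, an aryl imidate. Its central carbon, C9, carries a methyl group, a double bond to N3 and a single bond to O6. N3 has one further substituent, a fluorophenyl ring, with the fluorine on the ring carbon ortho to the carbon bound to N3. O6 links C9 to C7, and C7 is one carbon of an unsubstituted phenyl ring, six-membered as drawn. C7 carries no hydrogen: it has two ring neighbours, and its remaining bond goes to O6. No atom in the molecule has a formal charge.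

Now read the four reacting atoms as a chain. O6 lies between C7 and C9, and C9 lies between O6 and N3, so C7 and N3 are the two ends of a chain of four atoms. The new bond joins those two ends. The phenyl ring changes partner, from O6 to N3, and it is attached through C7 on both sides of the reaction. In the same step, O6-C9 rises to a double bond and C9-N3 drops to a single bond.

The product is an amide. O6 is now a carbonyl oxygen on C9, and N3 now bears three carbon substituents: C9, the phenyl ring through C7, and the fluorophenyl ring.

The geometries come from B3LYP-D3(BJ)/def2-SVP; the barriers, electronic energies in the gas phase, count from the reactant at its lowest located minimum. 42.7 kcal/mol at B3LYP/def2-SVP, 42.1 kcal/mol at B3LYP-D3(BJ)/def2-SVP: this step's barrier moves by -0.6 kcal/mol between the two. Eight of ten of the 117 steps of its class computed alike show a move between -1.6 kcal/mol and +0.2 kcal/mol, with a median of -0.3 kcal/mol: this step lies inside that span. Between B3LYP/def2-SVP and B3LYP-D3(BJ)/def2-SVP the class's median move is small, -0.3 kcal/mol: on a next step of this class computed alike it is the allowance that counts: 1.3 kcal/mol around the barrier at B3LYP/def2-SVP with the median added, as in eight of ten or more of these steps. On this step itself 42.7 kcal/mol with the median added gives 42.4 kcal/mol, 0.3 kcal/mol from the 42.1 kcal/mol at B3LYP-D3(BJ)/def2-SVP: within that allowance; taken as it is, the barrier at B3LYP/def2-SVP misses that at B3LYP-D3(BJ)/def2-SVP by 0.6 kcal/mol; this step is itself among the 117 steps counted.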